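The alkene `CCC[C:3](C)=[CH2:5]` carries a methyl group and a propyl chain on C3, while C5 is a bare methylene end. Its partner `[N-:1]=[N+:2]=[O:7]` is a chain of N1, N2 and O7 with no substituent at all. Drawn whole, the step is `[N-:1]=[N+:2]=[O:7].CCC[C:3](C)=[CH2:5]>>CCC[C@:3]1(C)[O:7][N:2]=[N:1][CH2:5]1`. The step drawn here, read from left to right, is a 1,3-dipolar cycloaddition of nitrous oxide to an alkene. The bonds O7-C3 and N1-C5 form, C3-C5 drops to a single bond, and O7-N2 drops to a single bond. The product holds a five-membered ring.

From the structures alone the forecaster reasoned that this dipole was a poor one, with a very stable pi system and frontier orbitals far apart. It reasoned that reaching the cyclic transition state would be costly. The two alkyl groups on C3 were expected to help the electrophilic end of the dipole engage. The forecaster thought the new quaternary centre at C3 would add somewhat to the cost. For the overall step, the forecaster reasoned that trading two pi bonds for two sigma bonds would release energy. It thought the stabilisation given up by the dipole and the weak nitrogen-oxygen single bond would cancel much of that gain. It expected the step to stay exothermic.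

From here on, unless something else is named, barriers are counted from the separated molecules and given in electronic energy, in the gas phase, at ωB97M-V/def2-TZVP//B3LYP-D3(BJ)/def2-SVP. The calculation places the saddle point at a 27.7 kcal/mol barrier above the separated molecules, in electronic energy at ωB97M-V/def2-TZVP//B3LYP-D3(BJ)/def2-SVP in the gas phase. The blind forecast of 28.0 kcal/mol for the barrier in electronic energy above the separated molecules at ωB97M-V/def2-TZVP//B3LYP-D3(BJ)/def2-SVP in the gas phase lies 0.3 kcal/mol over the calculated value and counts as a hit.

That figure is one kind of energy among several. Zero-point energy yields a 28.5 kcal/mol barrier above the separated molecules, in electronic energy with zero-point energy at ωB97M-V/def2-TZVP//B3LYP-D3(BJ)/def2-SVP in the gas phase. Enthalpy yields a 27.8 kcal/mol barrier above the separated molecules, in enthalpy at ωB97M-V/def2-TZVP//B3LYP-D3(BJ)/def2-SVP in the gas phase. The harmonic free energy comes to a 39.3 kcal/mol barrier above the separated molecules, in free energy (harmonic, 1 atm) at ωB97M-V/def2-TZVP//B3LYP-D3(BJ)/def2-SVP in the gas phase. Treating the low modes after Grimme gives a 39.5 kcal/mol barrier above the separated molecules, in free energy (low modes after Grimme, 1 atm) at ωB97M-V/def2-TZVP//B3LYP-D3(BJ)/def2-SVP in the gas phase.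

The standard state names the reference pressure or concentration at which a free energy is counted, and for dissolved species that reference is a concentration. The harmonic treatment on the molar standard state gives a 37.4 kcal/mol barrier above the separated molecules, in free energy (harmonic, 1 M) at ωB97M-V/def2-TZVP//B3LYP-D3(BJ)/def2-SVP in the gas phase. The Grimme treatment on that standard state gives a 37.6 kcal/mol barrier above the separated molecules, in free energy (low modes after Grimme, 1 M) at ωB97M-V/def2-TZVP//B3LYP-D3(BJ)/def2-SVP in the gas phase.

Each of these counts began at the separated molecules. The other starting point is the complex of the two partners, the minimum at the reactant end of the path. From that complex the calculation counts a 30.1 kcal/mol barrier above the complex of the two partners, in electronic energy at ωB97M-V/def2-TZVP//B3LYP-D3(BJ)/def2-SVP in the gas phase. The harmonic free energy from there comes to a 34.6 kcal/mol barrier above the complex of the two partners, in free energy (harmonic, 1 atm) at ωB97M-V/def2-TZVP//B3LYP-D3(BJ)/def2-SVP in the gas phase.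

The path closes on the ring. Its two ends carry a -11.4 kcal/mol reaction energy between the minima at the two ends of the path, in electronic energy at ωB97M-V/def2-TZVP//B3LYP-D3(BJ)/def2-SVP in the gas phase. They also carry a -5.5 kcal/mol reaction energy between the minima at the two ends of the path, in electronic energy at B3LYP-D3(BJ)/def2-SVP in the gas phase. The two sides give a -14.3 kcal/mol reaction energy between the separate, relaxed molecules of the two sides, in electronic energy at ωB97M-V/def2-TZVP//B3LYP-D3(BJ)/def2-SVP in the gas phase. The blind forecast of -17.0 kcal/mol for the reaction energy in electronic energy between the separate, relaxed molecules of the two sides at ωB97M-V/def2-TZVP//B3LYP-D3(BJ)/def2-SVP in the gas phase lies 2.7 kcal/mol under the calculated value.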